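What does the step `O=C(C(F)(F)F)[N:6]1[CH:8]=[CH:3][CH2:2]1>>O=C(C(F)(F)F)/[N:6]=[CH:8]/[CH:3]=[CH2:2]` cost, and how much of that can be seen from the structures alone?

Let us begin with what the forecaster had. The forecaster could see the two structures and the bonds that change, but it could see no number of the calculation. Now read the reactant with me. Its ring has four atoms: N6, C8, C3 and C2. C8 and C3 share the double bond, C2 is a methylene carbon, and N6 carries the trifluoroacetyl group. As drawn, from left to right, this step is a ring opening of N-acyl-2-azetines to N-acyl-1-azadienes. N6-C2 is the bond that breaks. In the drawn product, N6-C8 rises to a double bond, C3-C2 rises to a double bond, and C8-C3 drops to a single bond.

Here is how the forecaster argued. It reasoned that the lone pair on N6 would push density toward N6-C8 and ease the cleavage. The forecaster expected the trifluoroacetyl group to blunt that help by pulling density away from N6. The forecaster judged that the barrier should sit above that of a simple amine-type ring and below that of an all-carbon ring. It guessed a figure for the barrier on those grounds. The forecaster argued that the conjugation gained in the product would pull the transition state toward the reactant side. It reasoned that twisting the ring and partly breaking a sigma bond would keep the transition state near the middle. The forecaster concluded that the transition state would be central. The forecaster pictured N6-C2 as stretched but still unbroken at that point. It guessed a length for that bond too.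

Now we can turn to the calculation, and we take the energy first. What follows is electronic energy at ωB97M-V/def2-TZVP on geometries from B3LYP-D3(BJ)/def2-SVP in the gas phase wherever nothing else is named, with each barrier counted from the minimum at the reactant end of the path. The path runs in one stage. The climb comes out as a barrier of 37.6 kcal/mol in electronic energy above the minimum at the reactant end of the path at ωB97M-V/def2-TZVP//B3LYP-D3(BJ)/def2-SVP in the gas phase. The blind forecast of 27.0 kcal/mol for the barrier in electronic energy above the minimum at the reactant end of the path at ωB97M-V/def2-TZVP//B3LYP-D3(BJ)/def2-SVP in the gas phase lies 10.6 kcal/mol under the calculated value. For the step as a whole the calculation gives a -8.4 kcal/mol reaction energy in electronic energy between the minima at the two ends of the path at ωB97M-V/def2-TZVP//B3LYP-D3(BJ)/def2-SVP in the gas phase.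

Next comes the ring bond itself. The optimised structures have N6-C2 at 1.48 Å at the reactant end of the path and N6-C2 at 2.05 Å at the transition state. The forecast of 2.05 Å for N6-C2 is exactly the calculated value and counts as a hit.

To see how far the bonding has moved, we need one convention: bond orders are Wiberg bond orders in the IAO basis and charges are IAO charges, at B3LYP-D3(BJ)/def2-SVP. The charge on the nitrogen end runs from -0.15 e on N6 at the reactant end of the path to -0.25 e on N6 at the transition state. The carbon end runs from -0.12 e on C2 at the reactant end of the path to -0.09 e on C2 at the transition state. The ring bond appears as N6-C2 with a bond order of 0.54, and N6-C2 has covered 48% of the way to its product bond order. The other ring bonds appear as N6-C8 with a bond order of 1.37, C3-C2 with a bond order of 1.32 and C8-C3 with a bond order of 1.52. As to the look of the transition state, the blind forecast that the transition state would be central holds: the saddle point is central.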